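Notes to self, one step: `[H]/[N:7]=[CH:5]\C(=C)C.C[O:8][CH3:3]>>C=C(C)[CH:5]([NH:7][CH3:3])[O:8]C`.

The forecaster pictured a methyl group handed from O8 to N7 in one cyclic arrangement of four atoms. It reasoned that such a front-side transfer could not adopt the linear backside geometry. It expected a partly pentacoordinate methyl with poor orbital overlap. The forecaster judged a step of this kind to be intrinsically very costly. It expected little help from the substituents. The hydrogen on N7 should leave that nitrogen a moderate nucleophile. The group on C5 should sacrifice part of its conjugation as C5 became tetrahedral. The methyl donor was thought to be poorly electrophilic, with a strong carbon-oxygen bond to break. The forecaster assumed that no charge stabilization or polar assistance would be available. It reasoned that the bonds traded would roughly balance in energy, so that thermodynamics would do little to the barrier. The forecaster inferred a single number for the barrier from these points. It expected the migrating methyl to sit roughly midway between O8 and N7. O8-C5 should be the shorter of the two forming bonds, since it would form between two heavier atoms in the same cycle. The forecaster concluded that the transition state would be central, with making and breaking both advanced.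

Now the calculation. Partner A is `C[O:8][CH3:3]`, which bears C3 and O8, and partner B is `[H]/[N:7]=[CH:5]\C(=C)C`, which bears C5 and N7. Reading the drawing again: C3-N7 and O8-C5 form, C3-O8 breaks, and C5-N7 drops to a single bond. The saddle point has a single imaginary frequency of 700i cm-1, and the path has a single stage.

Geometry comes next. The breaking bond starts with C3-O8 at 1.41 Å at the reactant end of the path, and the saddle point shows C3-O8 at 1.94 Å at the transition state. The bond to nitrogen has a target of C3-N7 at 1.45 Å at the product end of the path, and the saddle point shows C3-N7 at 2.24 Å at the transition state. The forecast of 2.10 Å for C3-N7 came out 0.14 Å too short, which counts as a hit. The bond from oxygen to the imine carbon has a target of O8-C5 at 1.44 Å at the product end of the path, and the saddle point shows O8-C5 at 1.62 Å at the transition state. The forecast of 1.95 Å for O8-C5 came out 0.33 Å too long. Within the ring, C3-O8 at the transition state, 1.94 Å, is longer than O8-C5, 1.62 Å.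

How far have the bonds come? By bond order is meant the Wiberg bond order in the IAO basis, by charge the IAO charge, at B3LYP-D3(BJ)/def2-SVP. The saddle point has C3-N7 with a bond order of 0.44 at the transition state, O8-C5 with a bond order of 0.62 and C3-O8 with a bond order of 0.46. The old double bond appears as C5-N7 with a bond order of 1.30. As progress, C3-N7 stands at 43% of its change in bond order, O8-C5 stands at 69% of its change in bond order and C3-O8 stands at 54% of its change in bond order. On average the three forming and breaking bonds stand at 55% of their change in bond order. The blind forecast that the transition state would be central holds: the saddle point is central.

Which way does electron density move between the partners? The gap from the HOMO of partner A to the LUMO of partner B at B3LYP-D3(BJ)/def2-SVP, 5.7 eV, is smaller than the gap from the HOMO of partner B to the LUMO of partner A at B3LYP-D3(BJ)/def2-SVP, 8.7 eV. Here partner A has given up 0.10 e of charge at the transition state, and partner B has taken up 0.10 e of charge at the transition state. On N7, the reactant end has N7 with a charge of -0.42 e at the reactant end of the path, and the saddle point has N7 with a charge of -0.56 e at the transition state.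

The energy cost remains. Energies are given in electronic energy at ωB97M-V/def2-TZVP//B3LYP-D3(BJ)/def2-SVP in the gas phase, unless something else is named, and a barrier is counted from the separated molecules. Getting the geometry in place takes 58.1 kcal/mol of electronic energy to distort partner A into its transition-state shape at B3LYP-D3(BJ)/def2-SVP in the gas phase. Partner B needs 16.7 kcal/mol of electronic energy to distort partner B into its transition-state shape at B3LYP-D3(BJ)/def2-SVP in the gas phase. Between the bent partners there is an electronic interaction energy of -3.2 kcal/mol between the two distorted partners at the transition state at B3LYP-D3(BJ)/def2-SVP in the gas phase. The 58.1 kcal/mol of electronic energy to distort partner A, the 16.7 kcal/mol of electronic energy to distort partner B and the electronic interaction energy of -3.2 kcal/mol between them add up to the barrier of 71.6 kcal/mol in electronic energy above the separated molecules at B3LYP-D3(BJ)/def2-SVP in the gas phase. The figure to keep in these notes is a 75.1 kcal/mol barrier in electronic energy above the separated molecules at ωB97M-V/def2-TZVP//B3LYP-D3(BJ)/def2-SVP in the gas phase. The blind forecast of 58.0 kcal/mol for the barrier in electronic energy above the separated molecules at ωB97M-V/def2-TZVP//B3LYP-D3(BJ)/def2-SVP in the gas phase came out 17.1 kcal/mol too low.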